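Which groups stand on or next to the reacting atoms of `C[C:3]1=[C:2](Br)[CH2:5][CH:11]=[CH:8][CH2:10]1>>C[c:3]1[c:2](Br)[cH:5][cH:11][cH:8][cH:10]1.[H][H]`?

The step drawn here, read from left to right, is a loss of dihydrogen from a cyclohexa-1,4-diene to an arene.

The reacting atoms are the ring methylene carbons C5 and C10, each bearing two hydrogens and no other group. C5 has C2 as a neighbour, and C2 bears the bromine atom. C10 has C3 as a neighbour, and C3 bears the methyl group. The remaining ring neighbours, C11 beside C5 and C8 beside C10, each bear one hydrogen.

What stands on the product side? Two molecules: the arene `Cc1ccccc1Br`, with the methyl group and the bromine atom on adjacent ring carbons, and dihydrogen, `[H][H]`.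

Which bonds are gone and which are new? C5-H5 breaks, C10-H10 breaks, and H5-H10 forms. In the ring, C5-C2, C5-C11, C3-C10 and C10-C8, single in the diene, gain double-bond character, while C2-C3 and C8-C11, drawn double in the diene, become ring bonds of the arene.

All energies are electronic energies in the gas phase; one set of geometries, optimised at B3LYP-D3(BJ)/def2-SVP, serves both levels; by reaction energy is meant the difference between the separate, relaxed molecules of the two sides.

At B3LYP-D3(BJ)/def2-SVP this step's reaction energy is 0.3 kcal/mol; at B3LYP-D3(BJ)/def2-TZVP it is -1.5 kcal/mol: a shift of -1.8 kcal/mol; so the reaction energy changes sign with the level.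

Within the class, over 117 counted steps, the median shift is -1.9 kcal/mol, with eight of ten between -2.1 kcal/mol and -1.6 kcal/mol; this step is among those counted and lies inside that span.

For a further step of this class, the estimate of the reaction energy at B3LYP-D3(BJ)/def2-TZVP is the value at B3LYP-D3(BJ)/def2-SVP less 1.9 kcal/mol, usually to within 0.3 kcal/mol (how far the span above reaches from its median); such a margin covers the move from one level to the other and says nothing of the error left at the second.

Applied to this step, the rule turns 0.3 kcal/mol into -1.6 kcal/mol (less 1.9 kcal/mol); the calculation at B3LYP-D3(BJ)/def2-TZVP has -1.5 kcal/mol, 0.1 kcal/mol away, inside the margin.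

How often such an estimate holds was counted on some computed cases of the class; for further cases it may hold less often.

B3LYP-D3(BJ)/def2-TZVP puts this step's reaction energy too low: on the same geometries ωB97M-V/def2-TZVP gives +2.8 kcal/mol. In electronic energy the step is therefore uphill, not downhill.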